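Which bonds have to be made and broken in `c1ccc([C@@H:4]2[C:7](C3CC3)=[CH:8][CH2:2][N:6]=[N:9]2)cc1>>c1ccc(/[CH:4]=[C:7](/C2CC2)[CH:8]=[CH2:2])cc1.[N:9]#[N:6]`, and what does each atom carry?

Start with the bonds: C4-N9 and C2-N6 have to break, while C4-C7 and C8-C2, each single in the ring, rise to a double bond.

As drawn, from left to right, this step is a retro-Diels-Alder loss of dinitrogen from a 3,6-dihydropyridazine to a diene.

Now read the reactant atom by atom. Its six-membered ring runs through C4, C7, C8, C2, N6 and N9. C4 is bonded to N9 and to C7, carries a phenyl group and one hydrogen, and is drawn with a defined configuration. C7 carries a cyclopropyl group and is joined by a double bond to C8, which carries one hydrogen. C2 is a methylene group, bonded to C8 on one side and to N6 on the other. N6 and N9 share a double bond within the ring.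

Now look at the products. Losing C4-N9 and C2-N6 opens the ring and releases N6 and N9 as a separate molecule, dinitrogen, in which N6-N9 is a triple bond. The four carbons C4, C7, C8 and C2 remain as one open chain, the diene. C7-C8 drops to a single bond and links its two double bonds. C4, at one end of the chain, carries the phenyl group and one hydrogen, and its drawn stereocentre is gone. C7, an inner atom of the chain, carries the cyclopropyl group. C2 is the methylene end at the other terminus.

A solvent model enters by single points alone, on the geometries optimised in the gas phase; barriers are heights above the reactant at its lowest located minimum; every barrier here is an electronic energy at B3LYP-D3(BJ)/def2-SVP.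

This step's barrier stands at 12.9 kcal/mol in a conductor-like polarizable continuum model of acetonitrile and at 13.4 kcal/mol in the SMD (solvation model based on density) continuum model of acetonitrile: a change of +0.5 kcal/mol.

Taking the 345 counted steps of the class together, the barrier shifts by a median of +0.7 kcal/mol, in eight of ten steps by +0.5 kcal/mol to +0.9 kcal/mol; this step is one of the counted; it lies at the lower edge of that span.

Should a further step of the class come up, add 0.7 kcal/mol to its barrier in the conductor-like model of acetonitrile to estimate the one in the SMD model of acetonitrile, the margin being 0.2 kcal/mol (so far does the span reach from its median); such a margin leaves each model's own error aside.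

This step's barrier by the rule is 12.9 kcal/mol plus 0.7 kcal/mol, which is 13.6 kcal/mol; computed in the SMD model of acetonitrile, the barrier is 13.4 kcal/mol; the two lie 0.2 kcal/mol apart, inside the margin; with nothing added the gap would be 0.5 kcal/mol.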